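Which bonds have to be made and broken in `[N-:6]=[N+:7]=[O:3].CO[C:4]1=[CH:5]CCCC1>>CO[C@:4]12CCCC[C@H:5]1[N:6]=[N:7][O:3]2`? O3-C4 forms and N6-C5 forms, and these are the two new bonds. No bond breaks outright. O3-N7 drops to a single bond, and C4-C5 drops to a single bond.

What are the two partners as drawn? One is nitrous oxide, a chain of three atoms with N7 in the middle, N6 at one end and O3 at the other. N7 is drawn with a double bond to each neighbour; it bears a formal positive charge and N6 a formal negative charge. The other partner is a cyclohexene, a six-membered carbon ring with its one double bond between C4 and C5. C4 bears a methoxy group, and C5 bears a hydrogen.

Which end of the chain goes to which carbon? O3 goes to C4, the ring carbon with the methoxy group. N6 goes to C5, the ring carbon with the hydrogen. N7 gains no new partner and stays between N6 and O3. At the saddle point the reacting atoms form a ring of five atoms.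

What does the product look like? Every atom of both partners is still there, and the formal charges are gone from the drawing. C4 now has four single bonds: to O3, to the methoxy oxygen, to C5 and to a carbon of the old ring. C5 has four single bonds as well: to N6, to C4, to its hydrogen and to a ring carbon. O3, N7, N6, C5 and C4 make a new five-membered ring, and it shares C4-C5 with the six-membered carbon ring. N6-N7 is drawn double on both sides of the reaction.

What does the passage over this saddle point cost?

No structure was relaxed in a solvent: each number there rests on single points at the gas-phase geometries and is set against the gas phase; energies are electronic, at B3LYP-D3(BJ)/def2-SVP, the barrier counted from the complex of the two partners; 0.5 kcal/mol or less counts as about the same. The calculation gives this step a barrier of 23.9 kcal/mol in the gas phase. In acetonitrile the conductor-like model lowers the barrier by 1.0 kcal/mol and SMD lowers it by 1.9 kcal/mol. In toluene the conductor-like model lowers the barrier by 0.5 kcal/mol and SMD lowers it by 0.9 kcal/mol: the first counts as about the same as in the gas phase. Between the two solvents in the conductor-like model the barrier differs by 0.5 kcal/mol, which counts as about the same.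

By charge is meant the IAO charge. The labelled atoms are N6, N7 and O3 of nitrous oxide and C4 and C5 of the ring, and at them O3-C4 forms, N6-C5 forms, O3-N7 drops to a single bond and C4-C5 drops to a single bond, while N6-N7 stands drawn double on both sides. The labelled atoms bear 0.12 e less charge, whatever its sign, at the transition state than at the reactant end of the path. Of every 100 steps computed alike whose labelled atoms bear over 0.10 e less charge, signs aside, at the transition state, acetonitrile in the conductor-like model lowers the barrier in 31, leaves it about the same in 35 and raises it in 34: this step is one of the 31 with the lower barrier; in SMD acetonitrile lowers this step's barrier.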